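In `C[C:6]1=[C:1](C(F)(F)F)[CH2:4][C:2](=O)[O:9][CH2:3]1>>C[C:6]([C:1](C(F)(F)F)=[CH2:4])=[CH2:3].O=[C:2]=[O:9]`, the bonds C4-C2 and C3-O9 break, and no two atoms that were apart become bonded. The starting molecule is a cyclic ester whose six-membered ring holds five carbon atoms and one oxygen atom. C2 is the carbonyl carbon of the ester group: it carries the oxygen outside the ring and is joined within the ring to O9 and to the methylene carbon C4. O9 is joined on its other side to another methylene carbon, C3. C3 is bonded to C6 and C4 to C1, and C1-C6 is the one carbon-carbon double bond of the ring. C6 bears a methyl group and C1 a trifluoromethyl group. The ring opens into two molecules. C2 leaves with both its oxygen atoms as carbon dioxide, in which O9-C2 rises to a double bond. The other molecule is an open-chain diene: C4-C1 and C6-C3 rise to double bonds, C1-C6 drops to a single bond, and C3 and C4 are now methylene ends.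

This reaction's class has a card (a summary in numbers, counted over reactions of one class), which rests on 45 reactions of our own computing; each is, as drawn, a retro-hetero-Diels-Alder loss of carbon dioxide from a 3,6-dihydro-2-pyranone to a diene; these reactions all start from a 3,6-dihydro-2-pyranone with groups at positions 4 and 5, neither of them an aryl or hetaryl group; their size: 9 to 12 non-hydrogen atoms in all. At ωB97M-V/def2-TZVP//B3LYP-D3(BJ)/def2-SVP in the gas phase, all energies are electronic; a barrier counts from the minimum at the reactant end of the path. With 45.3 kcal/mol as their median, eight of ten of the card's barriers fall between 36.4 kcal/mol and 50.5 kcal/mol. With each member left out in turn, the median of the others misses its barrier by 3.3 kcal/mol on the mean and comes within two kcal/mol for 58% of them. Made without this reaction, the estimate is 45.3 kcal/mol. 50.1 kcal/mol is the barrier from this reaction's own calculation. Among the card's barriers this one lies inside the span that holds eight of ten. The estimate missed by 4.8 kcal/mol, too low; that is larger than the card's mean error of 3.3 kcal/mol. At the saddle point, C4-C2: between 1.69 Å and 1.80 Å in eight of ten of the card's reactions, 1.75 Å by the card's estimate, 1.79 Å in the calculation; C3-O9: between 2.14 Å and 2.22 Å in eight of ten of the card's reactions, 2.19 Å by the card's estimate, 2.15 Å in the calculation.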